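`O=C[C:10]1=[CH:3][CH2:6][S:9](=O)(=O)[CH2:8][CH:7]=[CH:2]1`

The two carbons bonded to sulfur, C6 and C8, are methylene groups, and S9 between them carries two oxo oxygens as a sulfonyl group. Each methylene is attached to an alkene carbon: C6 to C3 and C8 to C7. A formyl group sits on C10, the ring carbon that joins C3 and C2. The reaction as drawn is `O=C[C:10]1=[CH:3][CH2:6][S:9](=O)(=O)[CH2:8][CH:7]=[CH:2]1>>O=C/[C:10]([CH:3]=[CH2:6])=[CH:2]/[CH:7]=[CH2:8].O=[S:9]=O`. As drawn, from left to right, this step is a cheletropic loss of sulfur dioxide from a 2,7-dihydrothiepine 1,1-dioxide to a hexa-1,3,5-triene whose middle double bond is cis along the chain. In the seven-membered ring of the reactant, C3-C10 and C2-C7 are the double bonds. Two bonds break, C6-S9 and C8-S9, and S9 departs with its two oxygens as sulfur dioxide, `O=S=O`. The organic product is the open chain `[CH2:8]=[CH:7]/[CH:2]=[C:10](\[CH:3]=[CH2:6])C=O`. C3-C10 and C2-C7 drop to single bonds, while C3-C6, C2-C10 and C7-C8 rise to double bonds. C6 and C8 are now the terminal methylene carbons of the triene, and C10 bears the formyl group on the new double bond C2-C10. Barriers from the reactant at its lowest located minimum, in electronic energy, in the gas phase, on geometries optimised at B3LYP-D3(BJ)/def2-SVP. The barrier of this step: 35.2 kcal/mol at M06-2X/def2-TZVP; 37.9 kcal/mol at ωB97M-V/def2-TZVP; the move, +2.7 kcal/mol. The 109 steps of its class computed alike show +2.7 kcal/mol in the median for that change, eight of ten between +2.5 kcal/mol and +3.0 kcal/mol: this step lies inside that span. What carries over to a next step computed alike is the barrier at M06-2X/def2-TZVP plus the class's median, with an allowance of 0.3 kcal/mol, as an estimate of the barrier at ωB97M-V/def2-TZVP: in the class itself that held for eight of ten or more of the steps. Taken as it is, this step's barrier at M06-2X/def2-TZVP misses the one at ωB97M-V/def2-TZVP by 2.7 kcal/mol; adding the median gives 37.9 kcal/mol and leaves 0.0 kcal/mol: within the allowance. This step belongs to the 109 steps counted.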